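A: Here is the step: `O=[C:1]1[CH:4]=[C:5](C(F)(F)F)[C@H:8]1Oc1ccccc1>>O=[C:1]=[CH:4]/[C:5](C(F)(F)F)=[CH:8]\Oc1ccccc1`. C1-C8 breaks, and that is the only bond that has to go.

B: And what has to be made?

A: No connection between atoms that were apart. C1-C4 rises to a double bond. C5-C8 rises to a double bond. C4-C5 drops to a single bond.

B: Walk me through the reactant. What is the ring?

A: It is a cyclobutenone, a four-membered ring. C1 is the carbonyl carbon. C4 carries a hydrogen and shares the ring's double bond with C5. C5 bears the trifluoromethyl group. C8 bears a hydrogen and the phenoxy group, and it is bonded to both C1 and C5.

B: And the product, read the same way?

A: An open chain. C1 now has double bonds to oxygen and to C4, which makes a ketene unit. C4 is joined by a single bond to C5, and C5 shares a double bond with C8, so the whole product is a vinylketene with the phenoxy group at the end of the chain.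

B: Does any group change its carbon?

A: None does. One molecule goes in and one comes out, with the same atoms. The hydrogens stay on C4 and C8, and the carbonyl oxygen stays on C1. The stereocentre at C8 is gone in the product, where that carbon is part of a double bond.

B: How high is the saddle point between these two structures?

A: Each number in a solvent rests on single points at the gas-phase geometries, in electronic energy at B3LYP-D3(BJ)/def2-SVP, and is set against the gas phase; the barrier is counted from the minimum at the reactant end of the path; up to 0.5 kcal/mol counts as about the same. The ring opening has a barrier of 32.0 kcal/mol in the gas phase.

B: The trifluoromethyl group stands on C5 on both sides of the arrow.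

A: Acetonitrile raises the barrier by 1.6 kcal/mol in the conductor-like model and raises it by 2.2 kcal/mol in SMD.

B: Toluene raises the barrier by 0.9 kcal/mol in the conductor-like model and raises it by 1.4 kcal/mol in SMD.

A: Acetonitrile leaves the barrier 0.7 kcal/mol above where toluene leaves it, both in the conductor-like model.

B: Charges are IAO charges.

A: The labelled atoms are the carbonyl carbon C1, its ring neighbour C4, the trifluoromethyl-bearing carbon C5 and the phenoxy-bearing carbon C8; C1-C8 breaks, C1-C4 and C5-C8 each rise to a double bond, and C4-C5 drops to a single bond.

B: At the transition state the labelled atoms bear about as much charge, signs aside, as at the reactant end of the path. Of every 100 steps computed alike whose labelled atoms bear about as much charge, signs aside, at the transition state, acetonitrile in the conductor-like model lowers the barrier in 51, leaves it about the same in 33 and raises it in 16: this step is one of the 16 with the higher barrier; in SMD acetonitrile raises this step's barrier.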